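Take the step as drawn, and ask what sits on each reacting carbon: `O=[C:8]=[CH:5]Cl.CC[C:3](C)=[C:6]=O>>CC[C@:3]1(C)[C:8](=O)[C@H:5](Cl)[C:6]1=O`. As drawn, from left to right, this step is a [2+2] cycloaddition of two ketenes to a cyclobutane-1,3-dione.

On the left you have two separate molecules. One of them, `O=[C:8]=[CH:5]Cl`, is chloroketene: C5 carries a chlorine atom and a hydrogen atom, and a double bond joins it to C8, the central carbon of this ketene, which also holds a doubly bonded oxygen. The other, `CC[C:3](C)=[C:6]=O`, is ethylmethylketene: C3 carries an ethyl group and a methyl group, and a double bond joins it to C6, the central carbon of this second ketene, again with a doubly bonded oxygen. On the right you have one molecule, `CC[C@:3]1(C)[C:8](=O)[C@H:5](Cl)[C:6]1=O`, and its ring runs C3, C8, C5, C6.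

Which bonds are new on the product side? C5-C6 forms, from the chlorine-bearing carbon of one ketene to the central carbon of the other. C8-C3 forms, from the central carbon of chloroketene to the carbon with the ethyl and methyl groups.

And which bonds are gone? Each ketene gives up one double bond: C5-C8 drops to a single bond, and C3-C6 drops to a single bond.

What is new at C3 and C5? Each is a stereocentre in the product, drawn with a defined configuration.

For both reaction energies the reactant side's energy is taken off the product side's: a difference between the separate, relaxed molecules of the two sides; energies, geometries and harmonic frequencies alike come from B3LYP-D3(BJ)/def2-SVP, gas phase; throughout this class two molecules become one. The correction of this step is +3.3 kcal/mol: its reaction energy is -35.0 kcal/mol in electronic energy and -31.7 kcal/mol with zero-point energy. The correction is a change in zero-point energy, the energy that every vibration keeps even at absolute zero: where two molecules join, part of their translation and rotation turns into new vibrations, which add to the product side's zero-point energy. Leaving the class aside and counting all 22,029 computed steps in which two molecules become one, none larger than 28 non-hydrogen atoms, around a median of +4.5 kcal/mol, four in five of the corrections lie from +3.4 kcal/mol to +5.6 kcal/mol; so a step of no known class is estimated by its electronic reaction energy plus 4.5 kcal/mol, with 1.1 kcal/mol as the margin. That count is mostly of cycloadditions, though, and a whole class of any kind can lie outside its margin. The 52 steps counted for this class have their median correction at +3.4 kcal/mol, and four in five of the corrections lie between +3.2 kcal/mol and +3.7 kcal/mol; the step told here stands inside that range. For a further step of the class: add 3.4 kcal/mol to its electronic reaction energy to obtain the one with zero-point energy; margin 0.3 kcal/mol (how far that range reaches from its median); the two margins come from how far the corrections scatter; the error of the level itself is in neither. For this step the coarser estimate is -30.5 kcal/mol, the computed value -31.7 kcal/mol: 1.2 kcal/mol away, outside the coarser rule's margin of 1.1 kcal/mol. The class's rule, worked likewise: -35.0 kcal/mol plus 3.4 kcal/mol gives -31.6 kcal/mol, 0.1 kcal/mol from the computed -31.7 kcal/mol, inside the class's margin of 0.3 kcal/mol; on this step the class's rule is the closer of the two.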